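Every bond survives this step. The pyridine ring with its nitrile, the chain between the two amine nitrogens and the five-membered ring with its sulfur all appear unchanged on both sides.

`N([CH2:3][C:2](=[O:6])[N:4]1[CH2:5]CS[CH2:1]1)CCNc1ncc(C#N)cc1`

I look for the bond that turns. It is C2-N4, joining the carbonyl carbon to the ring nitrogen. The step is a rotation about the bond from carbon to nitrogen of a tertiary amide. I mark the two ring carbons on N4, C1 and C5. The source of both energies and geometries is a neural network potential named OrbMol v2. Before I open those results, I retell the forecast.

The forecaster had the kind of step, the drawing and a short note on the start, and no number. It reasoned that turning C2-N4 broke the overlap between the lone pair on N4 and the carbonyl, while N4, held in a five-membered ring, pyramidalized readily at the top, which pointed to an ordinary tertiary amide barrier in the gas phase. It judged that the sulfur beside C1 drew electron density through the ring, made N4 a poorer donor and took a little off the barrier compared with a plain pyrrolidine amide. It also thought that a hydrogen on the side chain amine could reach the lone pair of the pyramidal N4 at the top and trim the barrier further. For the two ends, it reasoned that C1, flanked by nitrogen and sulfur, carried the more acidic hydrogens and made the better contact with the carbonyl oxygen, leaving the start marginally preferred. For the axis, it reasoned that the lost conjugation stretched the bond toward a single bond between a carbonyl carbon and a pyramidal amine nitrogen.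

Now the results. Barriers start from the first minimum, in gas-phase electronic energy, save where noted. The calculation yields a climb of 16.9 kcal/mol in electronic energy to the saddle point. The path started from a single starting conformer. For the barrier in electronic energy the forecast was 16.0 kcal/mol, 0.9 kcal/mol too low. With thermal terms I get a free energy barrier of 16.8 kcal/mol at 298 K and one atmosphere (low modes treated after Grimme). I also note a return barrier of 15.6 kcal/mol in electronic energy.

Next come the two ends. The end lies 1.3 kcal/mol above the start in electronic energy. In free energy at 298 K the end lies at 1.2 kcal/mol against the start. On end minus start in electronic energy the forecaster said 0.4 kcal/mol, which is 0.9 kcal/mol too low.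

Then the geometry. C1 and C5 trade places: C1 is on the side of O6 at the outset, C5 at the finish. At the outset the torsion angle O6-C2-N4-C5 is about 180°, at the top 61°, at the finish about -10°. At the outset the torsion angle O6-C2-N4-C1 is about 0°, at the top -60°, at the finish about -170°. At the top C1 and C5 straddle the carbonyl plane and lean toward O6. C2-N4 passes from 1.35 Å at the outset to 1.44 Å at the top and to 1.36 Å at the finish. For the axis at the transition state the guess, 1.44 Å, equals what was computed. At the outset the total of the bond angles around N4 is 360°, at the top about 330°, at the finish 356°. C2-C3 goes from 1.53 Å at the outset to 1.51 Å at the top and to 1.53 Å at the finish. At the outset C2-O6 is 1.23 Å, at the top 1.21 Å, at the finish 1.22 Å.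

I keep the origin of these energies in mind. OrbMol v2 imitates ωB97M-V/def2-TZVPD. One last note on the path. Just one of the two ways over the top was followed.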